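Notes to self on the ring `O=[c:5]1[o:2][cH:3]n[nH:9]1` and the two ways it can shed carbon dioxide. Start with what is drawn. It is a five-membered ring. C5 carries the exocyclic carbonyl oxygen and sits between the ring oxygen O2 and N9, which bears a hydrogen. C3 carries a hydrogen and sits between O2 and the unsubstituted ring nitrogen, which in turn is bonded to N9. Carbon dioxide is already outlined in the ring: C5, its carbonyl oxygen and O2.

The fork. On both paths C3-O2 breaks and N9-C5 breaks, and the fragment of C5 and its two oxygens leaves. The difference is what the remaining carbon and two nitrogens become. Path 2 is `O=[c:5]1[o:2][cH:3]n[nH:9]1>>O=[C:5]=[O:2].N1=[CH:3][NH:9]1`: in the same step N9-C3 forms, and the fragment closes to the three-membered ring `C1=NN1`. The reacting atoms at its transition state form a ring of four atoms. Path 1 is `O=[c:5]1[o:2][cH:3][n:1][nH:9]1>>O=[C:5]=[O:2].[N+:1](=[CH-:3])=[NH:9]`: there is no new bond, and the fragment leaves open-chain as `[CH-:3]=[N+:1]=[NH:9]`, with formal charges on C3 and N1. Here the reacting atoms form a ring of five atoms at the transition state.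

What would one guess from the drawings alone? The forecaster reasoned that path 1 is a dipolar cycloaddition in reverse, with electrons moving smoothly round a cyclic transition state. It thought that the open fragment would be stabilised by delocalisation over its three atoms. For path 2 the forecaster argued that the small unsaturated ring should be a destabilised product. It reasoned that C3 and N9 would have to swing toward each other while still attached, and that this would contort the transition state. The forecaster expected that path 1 would have the clearly lower barrier.

Convention for the energies: unless something else is named, an energy here is an electronic energy at ωB97M-V/def2-TZVP on geometries from B3LYP-D3(BJ)/def2-SVP in the gas phase, and a barrier is counted from the minimum at the reactant end of the path. On the ordering, the blind forecast that path 1 would have the lower barrier holds: the barrier in electronic energy above the minimum at the reactant end of the path at ωB97M-V/def2-TZVP//B3LYP-D3(BJ)/def2-SVP in the gas phase on path 1, 64.4 kcal/mol, is lower than that on path 2, 87.5 kcal/mol. For the size of the separation, the blind forecast of 25.0 kcal/mol for the gap by which path 1 would lie below the other, both barriers taken in electronic energy above the minimum at the reactant end of the path at ωB97M-V/def2-TZVP//B3LYP-D3(BJ)/def2-SVP in the gas phase, came out 1.9 kcal/mol too large, which counts as a hit.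

In the calculation the barrier in electronic energy above the minimum at the reactant end of the path at ωB97M-V/def2-TZVP//B3LYP-D3(BJ)/def2-SVP in the gas phase of path 2 lies 23.1 kcal/mol above that of path 1. The verdict to remember is that path 1 is favoured over path 2, of the paths computed. As for the reaction energies, the reaction energy in electronic energy between the minima at the two ends of the path at ωB97M-V/def2-TZVP//B3LYP-D3(BJ)/def2-SVP in the gas phase on path 1, 42.9 kcal/mol, is lower than that on path 2, 47.8 kcal/mol.

Now the transition states themselves. A note on definitions: the bond orders are of Wiberg's kind, in the IAO basis and the charges are IAO charges, at B3LYP-D3(BJ)/def2-SVP. On path 2, N9-C3 has covered 49% of the way to its product bond order at the transition state of path 2, and C3-O2 has covered 37% of the way to its product bond order. For the other breaking bond, N9-C5 has covered 19% of the way to its product bond order. The computed comparison is that at the transition state of path 2, N9-C5 is less advanced than N9-C3, and the transition state of path 2 is early.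

On path 1, C3-O2 has covered 83% of the way to its product bond order at the transition state of path 1, and N9-C5 has covered 53% of the way to its product bond order. Within this saddle point at the transition state of path 1, N9-C5 is less advanced than C3-O2, and the transition state of path 1 is late.

Charges side by side, as a check on the departing oxygen: the charge on O2 at the transition state of path 2, -0.41 e, is more positive than that at the transition state of path 1, -0.47 e. The carbon it leaves shows a contrast too: the calculation has C3 with a charge of 0.30 e at the transition state of path 2 and C3 with a charge of 0.04 e at the transition state of path 1.

C3-O2 is common to both paths, and the share of its change in bond order that C3-O2 has made at the transition state of path 2, 37%, is smaller than that at the transition state of path 1, 83%. How does the barrier go with the share of its change that C3-O2 has made at the transition state?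

In this pair the lower barrier in electronic energy above the minimum at the reactant end of the path at ωB97M-V/def2-TZVP//B3LYP-D3(BJ)/def2-SVP in the gas phase goes with the larger share of its change in bond order that C3-O2 has made at the transition state.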